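`C[C:3](C)=[N+:2]=[N-:7].CO[C:1](C)=[CH2:9]`

Two methyl groups sit on C3 of `C[C:3](C)=[N+:2]=[N-:7]`, the carbon end of a chain that runs on through N2 to the terminal nitrogen N7. In `[CH2:9]=[C:1](C)OC` the double bond joins C1 to C9: C1 bears a methyl group and a methoxy group, and C9 is a bare methylene. A ring can close between these two molecules by joining the two ends of the chain to the two ends of the double bond, and there are two ways to match them.

On the substituted carbon at carbon path, C3-C1 forms and N7-C9 forms, which gives `CO[C@@:1]1(C)[CH2:9][N:7]=[N:2][C:3]1(C)C`. Here C3 and C1 are neighbours in the ring, and N7 is attached to the methylene. On the substituted carbon at nitrogen path, C3-C9 forms and N7-C1 forms, which gives `CO[C@@:1]1(C)[CH2:9][C:3](C)(C)[N:2]=[N:7]1`. Here C1 carries its methoxy group next to N7. On both paths C1-C9 drops to a single bond and C3-N2 drops to a single bond, and each product holds a five-membered ring with a nitrogen-nitrogen double bond. The two paths start from the same two molecules and differ in which end meets which.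

From these structures one would expect the methoxy oxygen to push density onto C9 and to leave C1 as the site best able to carry positive charge. The forecaster reasoned that the double bond would donate into the chain at C3. It reasoned that C3 should join C9 and that N7 should then close onto C1. The forecaster thought that the opposite pairing would put positive character on the bare methylene C9 and that nothing would stabilize it there. The forecaster judged that joining C3 to C1 would press the substituents of both carbons around one forming bond. It argued that the other pairing would set C3 beside the unsubstituted C9 and C1 beside a slim nitrogen. The forecaster expected that the substituted carbon at nitrogen path would have the lower barrier and that the gap would be a clear one.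

The level is ωB97M-V/def2-TZVP//B3LYP-D3(BJ)/def2-SVP in the gas phase and the energies are given in electronic energy, unless something else is named; a barrier is counted from the separated molecules. As for the order of the two barriers, the blind forecast that the substituted carbon at nitrogen path would have the lower barrier holds: the barrier in electronic energy above the separated molecules at ωB97M-V/def2-TZVP//B3LYP-D3(BJ)/def2-SVP in the gas phase on the substituted carbon at carbon path, 20.5 kcal/mol, is higher than that on the substituted carbon at nitrogen path, 18.5 kcal/mol. The blind forecast of 5.0 kcal/mol for the gap by which the substituted carbon at nitrogen path would lie below the other, both barriers taken in electronic energy above the separated molecules at ωB97M-V/def2-TZVP//B3LYP-D3(BJ)/def2-SVP in the gas phase, came out 3.0 kcal/mol too large.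

In the calculation, the barrier in electronic energy above the separated molecules at ωB97M-V/def2-TZVP//B3LYP-D3(BJ)/def2-SVP in the gas phase of the substituted carbon at carbon path lies 2.0 kcal/mol above that of the substituted carbon at nitrogen path, and the substituted carbon at nitrogen path is favoured over the substituted carbon at carbon path, of the paths computed. The geometry method's own energies come next: the barrier in electronic energy above the separated molecules at B3LYP-D3(BJ)/def2-SVP in the gas phase on the substituted carbon at nitrogen path, 14.8 kcal/mol, is lower than that on the substituted carbon at carbon path, 16.7 kcal/mol. For the two products, the reaction energy in electronic energy between the separate, relaxed molecules of the two sides at ωB97M-V/def2-TZVP//B3LYP-D3(BJ)/def2-SVP in the gas phase on the substituted carbon at nitrogen path, -40.0 kcal/mol, is lower than that on the substituted carbon at carbon path, -34.1 kcal/mol.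

The transition states themselves remain to be examined, bond by bond and atom by atom. The charges are IAO charges and the bond orders are of Wiberg's kind, in the IAO basis, at B3LYP-D3(BJ)/def2-SVP. The transition state is early in both paths. Start with the substituted carbon at carbon path, where C3-C1 stands at 37% of its change in bond order at the transition state of the substituted carbon at carbon path and N7-C9 stands at 36% of its change in bond order. For this pair of bonds, C3-C1 and N7-C9 are about equally far along at the transition state of the substituted carbon at carbon path. Turning to the substituted carbon at nitrogen path, C3-C9 stands at 34% of its change in bond order at the transition state of the substituted carbon at nitrogen path, and N7-C1 stands at 26% of its change in bond order.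

The charges complete the comparison of the two saddle points. The former double bond shows C1 with a charge of 0.18 e at the transition state of the substituted carbon at carbon path and C9 with a charge of -0.37 e. Its counterpart on the other path shows C1 with a charge of 0.19 e at the transition state of the substituted carbon at nitrogen path and C9 with a charge of -0.35 e. At the carbon that bears the two methyl groups, the charge on C3 at the transition state of the substituted carbon at carbon path, 0.02 e, is more negative than that at the transition state of the substituted carbon at nitrogen path, 0.06 e. At the terminal nitrogen, the charge on N7 at the transition state of the substituted carbon at carbon path, -0.11 e, is more positive than that at the transition state of the substituted carbon at nitrogen path, -0.17 e.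

Does the charge on N7 at the transition state go along with the barrier here?

In this pair the lower barrier in electronic energy above the separated molecules at ωB97M-V/def2-TZVP//B3LYP-D3(BJ)/def2-SVP in the gas phase goes with the more negative charge on N7 at the transition state.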